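The forecaster thought at once of a cycloaddition in which a furan ring would have to give up the stabilisation of its ring electrons. The forecaster reasoned that this cost should push the barrier up compared with a carbocyclic diene. It reasoned that the trifluoromethyl ketone should pull the empty orbital of the vinyl group down toward the filled orbital of the furan, and that this should keep the climb within reach. The bromine was expected to add something to the barrier and to lengthen the forming bond at the carbon that carries it. The forecaster judged the unsubstituted end of the vinyl group to be its electrophilic site, so the bond made there should be the shorter of the two at the saddle point. The forecaster pictured the transition state as lying midway between the reactants and the adduct.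

What has to be known before any of this can be weighed? The cast comes to begin with: partner A is `Br[c:9]1[cH:6][cH:7][cH:2]o1`, which bears C2, C6, C7 and C9, and partner B is `[CH2:1]=[CH:5]C(=O)C(F)(F)F`, which bears C1 and C5. As drawn, C9 carries the bromine and C5 carries the trifluoroacetyl group, while C2 and C1 carry only hydrogen. C9-C5 forms and C2-C1 forms, and the reacting atoms close a ring of six at an exo transition state, with the ketone's carbonyl group s-cis to the reacting double bond beside it. In the adduct the oxygen of the furan bridges C9 and C2.

How close are the orbitals that were invoked? At the frontier, the gap from the HOMO of partner A to the LUMO of partner B at B3LYP-D3(BJ)/def2-SVP, 3.7 eV, is smaller than the gap from the HOMO of partner B to the LUMO of partner A at B3LYP-D3(BJ)/def2-SVP, 7.8 eV.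

How long is each new bond at the saddle point? For the bond at the brominated carbon the optimised structure has a C9-C5 distance of 2.60 Å at the transition state. The forecast of 2.48 Å for C9-C5 came out 0.12 Å too short, which counts as a hit. The other bond joins the two carbons that bear only hydrogen, and the calculation finds a C2-C1 distance of 1.88 Å. On that distance, the forecast of 2.12 Å for C2-C1 came out 0.24 Å too long.

Distances alone do not say how much bonding has set in, and a measure has to be agreed: bond orders are Wiberg bond orders in the IAO basis and charges are IAO charges, at B3LYP-D3(BJ)/def2-SVP. By that measure C9-C5 stands at 21% of its change in bond order at the transition state, and C2-C1 stands at 59% of its change in bond order. The motion across the saddle point can be asked the same thing, and there C2-C1 makes up 84% of the stretching of the two forming bonds in the imaginary mode. Has charge moved between the molecules? In the computed structure partner A has given up 0.24 e of charge at the transition state.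

Where on the way from reactants to adduct does the saddle point then stand? The computed measure is an average: on average the two forming bonds stand at 40% of their change in bond order at the transition state. Regarding its place on the path, the blind forecast that the transition state would be central holds: the transition state is central.

What does reaching this geometry cost each molecule? A convention is needed for the energies: energies are given in electronic energy at ωB97M-V/def2-TZVP//B3LYP-D3(BJ)/def2-SVP in the gas phase, unless something else is named, and a barrier is counted from the separated molecules. Bending the furan takes 17.2 kcal/mol of electronic energy to distort partner A into its transition-state shape at B3LYP-D3(BJ)/def2-SVP in the gas phase. The enone needs 13.1 kcal/mol of electronic energy to distort partner B into its transition-state shape at B3LYP-D3(BJ)/def2-SVP in the gas phase. Set against these costs is an electronic interaction energy of -19.9 kcal/mol between the two distorted partners at the transition state at B3LYP-D3(BJ)/def2-SVP in the gas phase.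

How high is the climb itself? At the level of the geometry the result is a 10.5 kcal/mol barrier in electronic energy above the separated molecules at B3LYP-D3(BJ)/def2-SVP in the gas phase. The refined energies give a 15.7 kcal/mol barrier in electronic energy above the separated molecules at ωB97M-V/def2-TZVP//B3LYP-D3(BJ)/def2-SVP in the gas phase. As to that height, the blind forecast of 20.0 kcal/mol for the barrier in electronic energy above the separated molecules at ωB97M-V/def2-TZVP//B3LYP-D3(BJ)/def2-SVP in the gas phase came out 4.3 kcal/mol too high.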